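At the reactant end of the path no bond has started to change, and the step as drawn runs `COC(=O)C[C:3]#[N+:1][S-:4].C=CC[CH:5]=[CH2:6]>>C=CC[C@@H:5]1[S:4][N:1]=[C:3](CC(=O)OC)[CH2:6]1`. As drawn, from left to right, this step is a 1,3-dipolar cycloaddition of a nitrile sulfide to an alkene.

The left-hand partner, `COC(=O)C[C:3]#[N+:1][S-:4]`, is a chain that ends in the atoms C3, N1 and S4. C3 is joined to N1 by a triple bond, N1 carries a formal positive charge and S4 a formal negative charge. On its other side C3 holds a methylene group, and that methylene group leads to the methyl ester. The other partner, `C=CC[CH:5]=[CH2:6]`, has two carbon-carbon double bonds, separated by a methylene group. One of them takes part as drawn: C6-C5, with C6 at the methylene end of the chain. The other double bond stands unchanged on the right-hand side of the arrow.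

Reading across the arrow, two bonds form: C3-C6 and S4-C5. The product holds a five-membered ring. Its members are S4, N1, C3, C6 and C5. C6-C5 drops to a single bond, and C3-N1 is drawn triple on the left and double on the right.

Unless something else is named, an energy here is an electronic energy at B3LYP-D3(BJ)/def2-SVP in the gas phase, and a barrier is counted from the complex of the two partners. Bond orders are Wiberg bond orders in the IAO basis.

The atoms to watch are the two pairs that the new bonds join: C3 with C6, and S4 with C5. Partway up the climb, how far apart do these pairs stand, and what bond order does each show? 24% into the stretch of the path in which the bonds change, the electronic energy at B3LYP-D3(BJ)/def2-SVP in the gas phase stands at 9.2 kcal/mol above the complex of the two partners; C3-C6 is 2.31 Å long (bond order 0.21), S4-C5 is 2.91 Å long (0.17).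

The climb has a summit. Where does the transition state lie along the stretch? The transition state comes at 30% of the stretch of the path in which the bonds change.

How high is that summit? The computed climb comes out as a barrier of 9.5 kcal/mol in electronic energy above the complex of the two partners at B3LYP-D3(BJ)/def2-SVP in the gas phase. Beside it stands a barrier of 13.0 kcal/mol in electronic energy above the complex of the two partners at ωB97M-V/def2-TZVP//B3LYP-D3(BJ)/def2-SVP in the gas phase.

How far has the bond order of the two forming bonds moved at the summit? The two forming bonds have made 26% of their change in bond order at the transition state, on average: by that measure (under 40% early, over 60% late) it is early; where it lies on the way, in per cent of the stretch, is another measure. The path runs in one stage.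

On the descent, C3 and C6, and S4 and C5, are again the atoms to read. What lengths and bond orders do these pairs show there? 76% into the stretch of the path in which the bonds change, the electronic energy at B3LYP-D3(BJ)/def2-SVP in the gas phase stands at 16.9 kcal/mol below the complex of the two partners; C3-C6 is 1.58 Å long (bond order 0.93), S4-C5 is 2.47 Å long (0.73).

At 76% of that stretch the path is not yet at its end: the energy there lies 24.5 kcal/mol above the minimum at the product end of the path. The calculation gives a reaction energy of -41.4 kcal/mol in electronic energy between the minima at the two ends of the path at B3LYP-D3(BJ)/def2-SVP in the gas phase. B3LYP-D3(BJ)/def2-SVP puts this step's reaction energy too high: on the same geometries ωB97M-V/def2-TZVP gives -49.9 kcal/mol.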